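The groups at the reacting atoms can be read from the drawing: `CS[C:5]([O:7][CH2:6][C:9](Br)=[CH2:4])=[S:8]>>CS[C:5](=[O:7])[S:8][CH2:4][C:9](Br)=[CH2:6]`. The step drawn here, read from left to right, is a [3,3] rearrangement of an O-allylic thiono compound to the S-allylic thiolo compound, drawn as one step. In the reactant, C5 carries three groups: a methylsulfanyl group, the thione sulfur S8 and the oxygen O7. O7 is bonded to the methylene carbon C6, and C6 is joined to C9, which bears a bromine atom and is double-bonded to the terminal methylene carbon C4. The product is an isomer in which C5 carries the methylsulfanyl group, O7 as a carbonyl oxygen, and S8, which is bonded to C4. S8-C4 forms and O7-C6 breaks. C5-O7 rises to a double bond and S8-C5 drops to a single bond. C6-C9 rises to a double bond and C9-C4 drops to a single bond. The structures are the gas-phase ones throughout, and a solvent model is laid on them in single-point calculations; one level serves throughout, B3LYP-D3(BJ)/def2-SVP, and the energies are electronic; every barrier is taken from the reactant at its lowest located minimum. For this step a barrier of 26.7 kcal/mol in the gas phase stands beside one of 26.1 kcal/mol in a conductor-like polarizable continuum model of toluene; that makes a shift of -0.6 kcal/mol. In the class as counted, 367 steps, this change of medium moves the barrier by -0.9 kcal/mol in the median; -1.3 kcal/mol to -0.3 kcal/mol covers eight of ten steps; this step is one of the counted; it lies within that span. If a further step of this class is in question, to get the barrier in the conductor-like model of toluene, take 0.9 kcal/mol off the one in the gas phase, plus or minus 0.6 kcal/mol, the span's greatest distance from the median; such a margin leaves the continuum model's own error aside; with 0.6 kcal/mol of margin on 0.9 kcal/mol, eight cases of ten share the sign of the shift, while its size runs from -1.3 kcal/mol to -0.3 kcal/mol. Worked through for this step, 26.7 kcal/mol less 0.9 kcal/mol equals 25.8 kcal/mol; in the conductor-like model of toluene the calculation finds 26.1 kcal/mol, a distance of 0.3 kcal/mol, inside the margin; with nothing taken off the gap would be 0.6 kcal/mol.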